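Both members carry the same chain. In the methyl member, `C[C:7](=O)[NH:8][CH2:9][CH2:1][CH3:5]`, the carbonyl carbon C7 holds an oxygen, the nitrogen N8 and a methyl group. In the hydrogen member, `O=[CH:7][NH:8][CH2:9][CH2:1][CH3:5]`, a hydrogen stands in place of that methyl group. From N8 the chain runs through C9 and C1 to C5, which bears H5.

Which bonds must change? C7-H5 forms, while C5-H5, C1-C9 and N8-C7 each break, and the reacting atoms make a ring of six. The fragments are `C=C`, `C=N` and an aldehyde, `C[CH:7]=O` or `[CH2:7]=O`. The varied group sits directly on C7, an atom that takes up one bond and gives up another.

What would one expect from the structures alone? The forecaster reasoned that H5 would arrive at C7 with some hydride character. It reasoned that a methyl group would donate into C7 and should leave it a poorer acceptor for that hydrogen. The forecaster also thought that the methyl group would take up room near the new bond and near the departing nitrogen. It held that the aldehyde with the methyl group might be the better stabilised product, but expected this pull to be outweighed. The hydrogen member was therefore expected to cross the lower barrier by a small gap.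

How high are the barriers? On the convention, unless something else is named, an energy here is an electronic energy at ωB97M-V/def2-TZVP on geometries from B3LYP-D3(BJ)/def2-SVP in the gas phase, and a barrier is counted from the minimum at the reactant end of the path. On the order of the two, the blind forecast that the hydrogen member would have the lower barrier holds: the barrier in electronic energy above the minimum at the reactant end of the path at ωB97M-V/def2-TZVP//B3LYP-D3(BJ)/def2-SVP in the gas phase for the hydrogen member, 95.8 kcal/mol, is lower than that for the methyl member, 96.9 kcal/mol. By the calculation, the barrier in electronic energy above the minimum at the reactant end of the path at ωB97M-V/def2-TZVP//B3LYP-D3(BJ)/def2-SVP in the gas phase of the methyl member lies 1.1 kcal/mol above that of the hydrogen member. On the size of the gap, the blind forecast of 2.0 kcal/mol for the gap by which the hydrogen member would lie below the other, both barriers taken in electronic energy above the minimum at the reactant end of the path at ωB97M-V/def2-TZVP//B3LYP-D3(BJ)/def2-SVP in the gas phase, came out 0.9 kcal/mol too large, which counts as a hit.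

What do the transition states look like? On the terms used, charges are IAO charges and bond orders are Wiberg bond orders in the IAO basis, at B3LYP-D3(BJ)/def2-SVP. The group stands on C7. For the bonds at that atom in the methyl member, C7-H5 is further along than N8-C7 at the transition state of the methyl member, and C7-H5 at the transition state of the methyl member, 1.24 Å, is shorter than C5-H5, 1.70 Å. In the hydrogen member, at the transition state of the hydrogen member, C7-H5 is further along than N8-C7, and C5-H5 at the transition state of the hydrogen member, 1.71 Å, is longer than C7-H5, 1.24 Å. Along the chain, at the transition state of the methyl member, C5-H5 and C1-C9 are about equally far along, and C5-H5 and C1-C9 are about equally far along at the transition state of the hydrogen member. For both, the transition state is late in both members.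

What is shared and what differs? Side by side, the two members are about the same in the C7-H5 distance, the C5-H5 distance, the C1-C9 distance, the N8-C7 distance, the charge on H5, the charge on C5, the charge on C1, the charge on C9 and the charge on N8, all at the transition state. At the substituted carbon itself, the charge on C7 at the transition state of the hydrogen member, 0.17 e, is more negative than that at the transition state of the methyl member, 0.30 e.

Where does the step end? By the calculation, the reaction energy in electronic energy between the minima at the two ends of the path at ωB97M-V/def2-TZVP//B3LYP-D3(BJ)/def2-SVP in the gas phase for the methyl member, 64.3 kcal/mol, is lower than that for the hydrogen member, 67.1 kcal/mol.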